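Which of the many numbers quoted for this step is the barrier?

Start from what the drawing shows: `CC(=O)/[CH:6]=[N+:2](/C)[O-:1].C[C:5](C)=[CH:7]OC(F)(F)F>>CC(=O)[C@H:6]1[N:2](C)[O:1][C:5](C)(C)[C@@H:7]1OC(F)(F)F`. C6 carries an acetyl group and is double-bonded to N2, which bears a methyl group and O1. On the other partner, C5 carries two methyl groups and C7 carries a trifluoromethoxy group, and a double bond joins these two carbons. C6-C7 and O1-C5 form, and a ring of five atoms closes.

The step drawn here, read from left to right, is a 1,3-dipolar cycloaddition of a nitrone to an alkene.

From the drawing alone, the forecaster reasoned that the acetyl group on C6 should activate the nitrone. It reasoned that the three fluorines should weaken the donation from the oxygen on C7. It judged the bond from O1 to C5 to be the less favourable orbital match. The forecaster expected the two methyl groups on C5 to hinder O1 and to raise the barrier. The forecaster reasoned that two pi bonds would be traded for two sigma bonds, so the reaction energy should be clearly negative. The forecaster thought that the quaternary carbon and its substituted neighbours in the product would reduce that gain.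

Now for your question, which needs a convention. Here the level is ωB97M-V/def2-TZVP//B3LYP-D3(BJ)/def2-SVP in the gas phase, energies are told in electronic energy and a barrier is measured from the separated molecules, save where something else is named. We begin with the bare electronic energy, and the calculation arrives at a barrier that comes to 13.9 kcal/mol in electronic energy above the separated molecules at ωB97M-V/def2-TZVP//B3LYP-D3(BJ)/def2-SVP in the gas phase. The blind forecast of 17.5 kcal/mol for the barrier in electronic energy above the separated molecules at ωB97M-V/def2-TZVP//B3LYP-D3(BJ)/def2-SVP in the gas phase came out 3.6 kcal/mol too high.

The same saddle point can be quoted in several kinds of energy, so we go from one to the next. The zero-point correction gives a barrier that comes to 14.6 kcal/mol in electronic energy with zero-point energy above the separated molecules at ωB97M-V/def2-TZVP//B3LYP-D3(BJ)/def2-SVP in the gas phase.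

The next kind is the heat that must be taken up at constant pressure to reach the saddle point. For this kind the calculation reports a barrier that comes to 14.1 kcal/mol in enthalpy above the separated molecules at ωB97M-V/def2-TZVP//B3LYP-D3(BJ)/def2-SVP in the gas phase.

The move to free energy brings a barrier that comes to 28.5 kcal/mol in free energy (harmonic, 1 atm) above the separated molecules at ωB97M-V/def2-TZVP//B3LYP-D3(BJ)/def2-SVP in the gas phase. Treating the low modes after Grimme gives a barrier that comes to 29.1 kcal/mol in free energy (low modes after Grimme, 1 atm) above the separated molecules at ωB97M-V/def2-TZVP//B3LYP-D3(BJ)/def2-SVP in the gas phase. The remaining choice is the standard state, where the harmonic treatment has a barrier that comes to 26.6 kcal/mol in free energy (harmonic, 1 M) above the separated molecules at ωB97M-V/def2-TZVP//B3LYP-D3(BJ)/def2-SVP in the gas phase. With the low modes after Grimme, that standard state has a barrier that comes to 27.2 kcal/mol in free energy (low modes after Grimme, 1 M) above the separated molecules at ωB97M-V/def2-TZVP//B3LYP-D3(BJ)/def2-SVP in the gas phase.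

Now to where the step leads. The step shows a reaction energy of -18.3 kcal/mol in electronic energy between the minima at the two ends of the path at B3LYP-D3(BJ)/def2-SVP in the gas phase. It also shows a reaction energy of -26.9 kcal/mol in electronic energy between the minima at the two ends of the path at ωB97M-V/def2-TZVP//B3LYP-D3(BJ)/def2-SVP in the gas phase. The calculation adds a reaction energy of -34.7 kcal/mol in electronic energy between the separate, relaxed molecules of the two sides at ωB97M-V/def2-TZVP//B3LYP-D3(BJ)/def2-SVP in the gas phase. The blind forecast of -26.0 kcal/mol for the reaction energy in electronic energy between the separate, relaxed molecules of the two sides at ωB97M-V/def2-TZVP//B3LYP-D3(BJ)/def2-SVP in the gas phase came out 8.7 kcal/mol too high.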